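Notes for later, one step to keep straight: `FC(F)(F)[C:4]#[N+:1][O-:5].C[C:7](C)=[CH:2]Cl>>C[C:7]1(C)[O:5][N:1]=[C:4](C(F)(F)F)[C@H:2]1Cl`.

Start with the left molecule. C4 carries the trifluoromethyl group and is triple-bonded to N1, and N1 carries O5. As drawn, N1 bears the positive formal charge and O5 the negative one, so the charges sit on the middle atom and on one end of the chain, and the trifluoromethyl group sits on the other end.

Now the right molecule. C2 and C7 share a double bond. C7 carries two methyl groups and no hydrogen; C2 carries one chlorine and one hydrogen. The two alkene carbons differ, so which end of the chain goes to which carbon? The product settles that: C4 is bonded to C2, the carbon with the chlorine, and O5 is bonded to C7, the carbon with the two methyl groups.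

Count what this does to each atom. C7 ends with four single bonds: two methyl groups, O5 and C2. C2 keeps its chlorine and hydrogen, gains C4 as a neighbour, and is drawn with a defined configuration. C4 still carries the trifluoromethyl group and is joined to N1 by a double bond. N1 keeps O5 on a single bond, and both formal charges are gone from the drawing.

The product holds a ring of five atoms, running O5, N1, C4, C2, C7 and back to O5. The chlorine and the trifluoromethyl group stand on neighbouring ring atoms, and the two methyl groups share the ring carbon bonded to oxygen.

One saddle point links the two sides, and at it the reacting atoms form a ring of five atoms. How high is that saddle point?

No structure was relaxed in a solvent: each number there rests on single points at the gas-phase geometries and is set against the gas phase; energies are electronic, at B3LYP-D3(BJ)/def2-SVP, the barrier counted from the complex of the two partners; 0.5 kcal/mol or less counts as about the same. For this step the calculation finds a barrier of 15.3 kcal/mol in the gas phase. With the conductor-like model, acetonitrile lowers the barrier by 0.4 kcal/mol; toluene lowers it by 0.2 kcal/mol: both count as about the same as in the gas phase. With SMD, acetonitrile lowers the barrier by 0.5 kcal/mol; toluene leaves it unchanged to the tenth of a kcal/mol: both count as about the same as in the gas phase. Which of the two continuum models is used, the conductor-like one or SMD, moves the barrier by no more than 0.5 kcal/mol for either solvent. Charges are IAO charges. The labelled atoms are C4, N1 and O5 of the chain and C2 and C7 of the double bond; at them C4-C2 and O5-C7 form, C2-C7 drops to a single bond and C4-N1 drops to a double bond. Signs aside, the labelled atoms bear 0.11 e less charge at the transition state than at the reactant end of the path. Take 100 steps computed alike whose labelled atoms bear over 0.10 e less charge, signs aside, at the transition state: acetonitrile in the conductor-like model lowers the barrier in 31 of them, leaves it about the same in 36 and raises it in 33; this step is among the 36 with about the same barrier; in SMD acetonitrile leaves this step's barrier about the same.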